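Bonds to make and break in `C[C:1](=[CH2:2])[C:9](C)=[CH2:8].CC[C:7](C)=[S:6]>>CC[C@:7]1(C)[CH2:2][C:1](C)=[C:9](C)[CH2:8][S:6]1`: C2-C7 and C8-S6 are the new ones, and no atom pair comes apart.

The step drawn here, read from left to right, is a hetero-Diels-Alder reaction of a diene with a thiocarbonyl compound.

On the left stand two molecules. The diene `[CH2:2]=[C:1](C)[C:9](=[CH2:8])C` is a chain of four carbons, C2, C1, C9, C8, with the double bonds C2-C1 and C9-C8 at its two ends and the single bond C1-C9 in the middle. C1 and C9 each bear a methyl group, and C2 and C8 are methylene ends. The thiocarbonyl compound `CC[C:7](C)=[S:6]` is a thioketone: C7 is double-bonded to S6 and also carries a methyl group and an ethyl group, and S6 has no other substituent. On the right stands one molecule, `CC[C@:7]1(C)[CH2:2][C:1](C)=[C:9](C)[CH2:8][S:6]1`, with a ring of six atoms, five carbons and one sulfur, running S6, C7, C2, C1, C9, C8. C2-C7 joins a methylene end of the diene to the thiocarbonyl carbon, and C8-S6 joins the other methylene end to sulfur. C7-S6 drops to a single bond. C2-C1 drops to a single bond, and so does C9-C8. C1-C9 rises to a double bond, the one double bond of the product. C7 now has four different substituents, methyl, ethyl, S6 and C2, and is drawn with one defined configuration.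

A reaction energy is the difference between the separate, relaxed molecules of the two sides; both levels are run on one set of geometries, from B3LYP-D3(BJ)/def2-SVP; electronic energies in the gas phase are used throughout. For this step the calculation gives a reaction energy of -36.5 kcal/mol at B3LYP-D3(BJ)/def2-SVP and of -30.0 kcal/mol at B3LYP-D3(BJ)/def2-TZVP; the shift is +6.5 kcal/mol. For this class (160 counted steps), the shift has a median of +5.4 kcal/mol, eight of ten from +4.4 kcal/mol to +6.3 kcal/mol; this step, one of those counted, lies over that span. For a further step of this class, the reaction energy at B3LYP-D3(BJ)/def2-TZVP is estimated as the one at B3LYP-D3(BJ)/def2-SVP plus 5.4 kcal/mol, give or take 1.0 kcal/mol (how far that span reaches from its median); it is the shift's spread that the margin measures: how near either level comes to the true value is another matter. Applied to this step, the rule turns -36.5 kcal/mol into -31.1 kcal/mol (plus 5.4 kcal/mol); the value computed at B3LYP-D3(BJ)/def2-TZVP is -30.0 kcal/mol; the two values lie 1.1 kcal/mol apart, outside the margin; if the 5.4 kcal/mol is left out, the gap comes to 6.5 kcal/mol. B3LYP-D3(BJ)/def2-TZVP puts this step's reaction energy too high: on the same geometries ωB97M-V/def2-TZVP gives -37.4 kcal/mol.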